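A: On seeing `O=[N+]([O-])[C:1]([CH2:8][O:7][CH:9]=[CH2:6])=[CH2:2]`, the forecaster thought of a sigmatropic shift of an allyl vinyl ether. The six atoms C2, C1, C8, O7, C9 and C6 make up the chain. C6-C2 forms and O7-C8 breaks. The product as drawn is `O=[N+]([O-])[C:1](=[CH2:8])[CH2:2][CH2:6][CH:9]=[O:7]`, with the nitro group still on C1.

B: What did it make of that nitro group?

A: The forecaster reasoned that the group would be conjugated with a double bond on both sides of the reaction. It expected the allyl part to be slightly positive and the oxygen end slightly negative at the saddle point. The forecaster argued that the middle carbon of an allyl array would bear little of that charge, so the barrier should stay close to that of the unsubstituted parent. It thought the barrier might be slightly raised by an interruption of the conjugation.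

B: And the place of the saddle point along the way?

A: The forecaster reasoned that making a carbonyl group from an enol ether should release much energy. That would pull the saddle point toward the reactant side. Yet it expected making and breaking to stay balanced, so the guess was a central transition state. The forming bond should then be long and the breaking bond already stretched.

B: Then to the geometry. What ring do the reacting atoms make?

A: A ring of six atoms in the chair shape, and the path has a single stage. The optimised saddle point has a C6-C2 distance of 2.14 Å at the transition state. For this carbon-carbon contact, the forecast of 2.25 Å for C6-C2 came out 0.11 Å too long, which counts as a hit.

B: And the bond to oxygen?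

A: It starts from an O7-C8 distance of 1.41 Å at the reactant end of the path, and the saddle point shows an O7-C8 distance of 1.75 Å at the transition state. The forecast of 1.95 Å for O7-C8 came out 0.20 Å too long.

B: Lengths of two kinds of bond are awkward to set side by side. What of bond orders?

A: A word on terms: by bond order is meant the Wiberg bond order in the IAO basis, by charge the IAO charge, at B3LYP-D3(BJ)/def2-SVP. The calculation finds a bond order of 0.41 for C6-C2 at the transition state and a bond order of 0.56 for O7-C8. On the scale of progress, C6-C2 has covered 43% of the way to its product bond order, and O7-C8 has covered 42% of the way to its product bond order.

B: That brings us to where the saddle point lies.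

A: On that question, the blind forecast that the transition state would be central holds: the saddle point is central.

B: How high is it, then?

A: The convention comes in here: unless something else is named, an energy here is an electronic energy at ωB97M-V/def2-TZVP on geometries from B3LYP-D3(BJ)/def2-SVP in the gas phase, and a barrier is counted from the reactant at its lowest located minimum. The reaction as a whole has a reaction energy in electronic energy between the separate, relaxed molecules of the two sides at ωB97M-V/def2-TZVP//B3LYP-D3(BJ)/def2-SVP in the gas phase that comes to -19.5 kcal/mol. The climb to the chair saddle point is a barrier in electronic energy above the reactant at its lowest located minimum at ωB97M-V/def2-TZVP//B3LYP-D3(BJ)/def2-SVP in the gas phase that comes to 28.4 kcal/mol.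

B: And set against the number named in advance?

A: As to the height, the blind forecast of 27.0 kcal/mol for the barrier in electronic energy above the reactant at its lowest located minimum at ωB97M-V/def2-TZVP//B3LYP-D3(BJ)/def2-SVP in the gas phase came out 1.4 kcal/mol too low, which counts as a hit.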